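The forecaster thought first of a ring closing between two molecules, a chlorinated four-carbon chain and a five-membered cyclic ketone with a double bond next to its carbonyl group. As drawn, the reaction is `Cl/[CH:3]=[CH:9]\[CH:5]=[CH2:8].C[C:2]1=[CH:6]CCC1=O>>C[C@@:2]12C(=O)CC[C@@H:6]1[C@@H:3](Cl)[CH:9]=[CH:5][CH2:8]2`. Two bonds form, C8-C2 and C3-C6. The reacting atoms make a ring of six atoms at the transition state, and the approach is endo. To fix the names, partner A is `[CH2:8]=[CH:5]/[CH:9]=[CH:3]\Cl`, which bears C3, C5, C8 and C9, and partner B is `C[C:2]1=[CH:6]CCC1=O`, which bears C2 and C6.

The forecaster reasoned that the two new bonds should be unequal. It reasoned that C6 would be the carbon of the ring ketone that is attacked readily, and that C3 would engage it strongly despite its chlorine. The forecaster argued that C2 would be the reluctant end, since it already carries the carbonyl carbon and a methyl group. It thought that bonding there would create a carbon with four carbon neighbours, and that the methyl group would push C8 away. The contact C3-C6 was therefore expected to be the tighter of the two at the transition state.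

On the barrier, the forecaster reasoned that the chain would have to pay to reach its reactive shape, with the chlorine expected to add to that cost. It thought that the methyl group on C2 would add resistance, and that the ring ketone would be only a middling reaction partner. The forecaster expected the enthalpy correction to take something off the electronic barrier. As for the place of the transition state on the path, the forecaster judged that it would lie in the middle.

Now to the optimised saddle point, starting with geometry. At the methyl-bearing carbon the structure shows C8-C2 measuring 2.42 Å at the transition state. The forecast of 2.45 Å for C8-C2 came out 0.03 Å too long, which counts as a hit. At the chlorine-bearing end the calculation finds C3-C6 measuring 2.12 Å. On this second distance, the forecast of 2.15 Å for C3-C6 came out 0.03 Å too long, which counts as a hit.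

The cost of getting there comes next, and a convention is needed for it: what follows is enthalpy at PBE0-D3(BJ)/def2-SVP on geometries from B3LYP-D3(BJ)/def2-SVP in the gas phase wherever nothing else is named, with each barrier counted from the separated molecules. The price of bending each molecule into its shape at the saddle point can be split up, and the electronic distortion energy of partner A at B3LYP-D3(BJ)/def2-SVP in the gas phase, 26.1 kcal/mol, is larger than that of partner B, 12.6 kcal/mol. Set against that stands an electronic interaction energy of -19.6 kcal/mol between the two distorted partners at the transition state at B3LYP-D3(BJ)/def2-SVP in the gas phase. How much the answer depends on the method is worth seeing: keeping the structures of the saddle point and of the minima on both sides as B3LYP-D3(BJ)/def2-SVP gave them, the barrier in enthalpy above the separated molecules in the gas phase is 20.0 kcal/mol at B3LYP-D3(BJ)/def2-SVP, 24.0 kcal/mol at M06-2X/6-311+G(d,p), 23.2 kcal/mol at PBE0-D3(BJ)/def2-TZVP, 29.6 kcal/mol at ωB97X-D/def2-TZVP and 18.9 kcal/mol at PBE0-D3(BJ)/def2-SVP. Regarding the height of the climb, the blind forecast of 23.5 kcal/mol for the barrier in enthalpy above the separated molecules at PBE0-D3(BJ)/def2-SVP//B3LYP-D3(BJ)/def2-SVP in the gas phase came out 4.6 kcal/mol too high. The ring closure ends with a reaction energy in enthalpy between the separate, relaxed molecules of the two sides at PBE0-D3(BJ)/def2-SVP//B3LYP-D3(BJ)/def2-SVP in the gas phase that comes to -43.3 kcal/mol.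

What remains is how far the new bonds have come at the top. A word on terms: by bond order is meant the Wiberg bond order in the IAO basis, by charge the IAO charge, at B3LYP-D3(BJ)/def2-SVP. For the bond to the methyl-bearing carbon, C8-C2 has made 27% of its change in bond order at the transition state. For its companion, C3-C6 has made 43% of its change in bond order. The calculation also reports that on average the two forming bonds stand at 35% of their change in bond order. The blind forecast that the transition state would be central does not hold: this is an early transition state. For steps of this kind the more reliable ωB97M-V/def2-TZVP puts the reaction energy about 8 kcal/mol higher than PBE0-D3(BJ)/def2-SVP does, which would make it about -35 kcal/mol in enthalpy for this step.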